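How high is the barrier for `CCCCCCCC[C@H]1OC(=O)[C:4]([CH:3]1)=[C:7](C)C.C(#N)[CH:2]=[CH2:8]>>N#C[CH:2][CH2:8][C@H:3]1[C:4](C(O[C@@H]1CCCCCCCC)=O)=[C:7](C)C`, and how long is C3-C8 in the transition state?

On first sight of these structures the forecaster thought that the substrate was no simple alkyl radical. It reasoned that the unpaired electron on C3 was spread through C4 onto C7 as an allyl system, and that this system had some conjugation with the lactone carbonyl.

As drawn, the step is an addition of a carbon radical to an alkene that bears an acceptor group.

Let us read the drawing patiently. The substrate is a five-membered lactone ring with an octyl chain. C3 of the ring bonds to C8, the methylene end of the acrylonitrile, so C3-C8 forms. In the product, C2 carries the cyano group and the unpaired electron.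

The forecaster expected this attack at the unsubstituted end to place the new radical where the cyano group should stabilise it. It expected a moderately exothermic step, because the gain from a new carbon-carbon bond would be offset by the lost allyl delocalisation. The forecaster reasoned that a stabilised radical of this kind would add much more slowly than a plain alkyl radical. It also reasoned that polar help would be small, since the radical carried an electron-withdrawing ester group and the alkene was electron-poor too. The forecaster argued that tightening the two partners would cost entropy, and that this should raise the free energy barrier further. It expected a transition state somewhat later than that of a reactive alkyl radical, though early in absolute terms.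

Now let us turn to the calculation. Let me fix what the energies mean: energies are gas-phase free energy (298 K and 1 atm, low modes treated after Grimme), counted from the complex of the two partners.

A neural network potential named OrbMol v2 yielded both energies and geometries.

The computation yields a barrier of 17.3 kcal/mol. The blind forecast of 15.0 kcal/mol for the barrier lies 2.3 kcal/mol under the calculated value. The start is one located arrangement of the partners, in one conformer, which need not be the lowest.

The energy balance of the step is a reaction energy of -6.6 kcal/mol from start to end of the path.

Three bonds around the new one come next. The geometry on one side has a C8-C2 length of 1.33 Å in the path's first minimum, a C4-C3 distance of 1.38 Å at the reactant end of the path and a C4-C7 distance of 1.39 Å in the path's first minimum. On the other side stand a C8-C2 distance of 1.49 Å at the path's product end, a C4-C3 distance of 1.51 Å at the product end and a C4-C7 distance of 1.34 Å at the path's product end, and the new bond shows C3-C8 of length 1.54 Å at the product end of the path.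

Between these two pictures lies the saddle point, with C8-C2 at 1.37 Å at the transition state, a C4-C3 distance of 1.43 Å at the saddle point and a C4-C7 distance of 1.36 Å at the transition state. Its new bond shows C3-C8 of length 2.16 Å in the transition structure. The forecast of 2.23 Å for C3-C8 is 0.07 Å longer than the calculated value. The potential imitates ωB97M-V in def2-TZVPD.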